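In the reactant `C/[N:8]=[C:3](\C)[O:4][c:9]1ccccc1`, N8 carries a methyl group and is double-bonded to C3. C3 carries another methyl group and O4, and O4 in turn carries a phenyl ring through the ring carbon C9. In the product `C[C:3](=[O:4])[N:8](C)[c:9]1ccccc1`, N8 carries three groups: its methyl group, the phenyl ring through C9 and the acetyl group through C3, with O4 as the carbonyl oxygen. The phenyl ring thus passes from oxygen to nitrogen within one molecule. The new bond C9-N8 forms and C9-O4 breaks in the same step, while C3-N8 drops to a single bond and O4-C3 rises to a double bond. The saddle point of this step and the minima on both sides were optimised at B3LYP-D3(BJ)/def2-SVP in the gas phase. Two further levels enter as single points on those geometries. How high is the barrier of this migration at each level? What does the reaction energy come to at each, and how far does each barrier lie from the number at the geometry's own level? What follows is electronic energy at B3LYP-D3(BJ)/def2-SVP in the gas phase wherever nothing else is named, with each barrier counted from the reactant at its lowest located minimum. The calculation gives the step a barrier of 40.8 kcal/mol in electronic energy above the reactant at its lowest located minimum at B3LYP-D3(BJ)/def2-SVP in the gas phase. The conversion of reactant into product carries a reaction energy in electronic energy between the separate, relaxed molecules of the two sides at B3LYP-D3(BJ)/def2-SVP in the gas phase that comes to -21.3 kcal/mol. The next level to take has the same functional name with another basis set. On the same structures, the step has a barrier of 41.4 kcal/mol in electronic energy above the reactant at its lowest located minimum at B3LYP/6-31G(d)//B3LYP-D3(BJ)/def2-SVP in the gas phase. The conversion carries a reaction energy in electronic energy between the separate, relaxed molecules of the two sides at B3LYP/6-31G(d)//B3LYP-D3(BJ)/def2-SVP in the gas phase that comes to -17.8 kcal/mol. Going from B3LYP-D3(BJ)/def2-SVP to B3LYP/6-31G(d)//B3LYP-D3(BJ)/def2-SVP, in electronic energy in the gas phase, moves the barrier, counted from the reactant at its lowest located minimum, by 0.6 kcal/mol, which counts as about the same. The remaining level uses another functional and another basis set. Here the step has a barrier of 41.1 kcal/mol in electronic energy above the reactant at its lowest located minimum at ωB97M-V/def2-TZVP//B3LYP-D3(BJ)/def2-SVP in the gas phase. For the conversion there is a reaction energy in electronic energy between the separate, relaxed molecules of the two sides at ωB97M-V/def2-TZVP//B3LYP-D3(BJ)/def2-SVP in the gas phase that comes to -20.1 kcal/mol. Going from B3LYP-D3(BJ)/def2-SVP to ωB97M-V/def2-TZVP//B3LYP-D3(BJ)/def2-SVP, in electronic energy in the gas phase, moves the barrier, counted from the reactant at its lowest located minimum, by 0.3 kcal/mol, which counts as about the same.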